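`C/[CH:5]=[C:8]1[C-:3]=[O+:2]\1`

Let us start with the bookkeeping, and you can check each bond on the drawing as I name it. In this step C5-C3 forms, C5-C8 breaks and C3-O2 breaks. The whole change is `C/[CH:5]=[C:8]1[C-:3]=[O+:2]\1>>C[CH:5]=[C:3]=[C:8]=[O:2]`.

What does the reactant `C/[CH:5]=[C:8]1[C-:3]=[O+:2]\1` look like? It has a three-membered ring made of C8, C3 and O2. As drawn, C3 carries a formal negative charge and O2 a formal positive one. C5, the carbon that bears the methyl group, stands outside the ring and is joined to C8 by a double bond. And the product `C[CH:5]=[C:3]=[C:8]=[O:2]`? It is an open chain of cumulated double bonds. C5 is now attached to C3, C3 to C8, and C8 to O2 at the end of the chain. Read the two drawings side by side: the ring has opened, and the carbon with the methyl group has moved from one ring carbon to the other.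

Now we need energies, and you must always ask where such a number comes from. Here is the convention for everything that comes next: the level is B3LYP-D3(BJ)/def2-SVP in the gas phase and the energies are given in electronic energy, unless something else is named; a barrier is counted from the minimum at the reactant end of the path. The saddle point and the minima on both sides of it were optimised at that level, and the other two levels are single points on those geometries.

That leaves two questions open. What does going to each of the other levels do to the barrier of this step? And how high is the barrier at each of the three?

Take the shifts, one level at a time. Set against B3LYP-D3(BJ)/def2-SVP, M06-2X/def2-TZVP//B3LYP-D3(BJ)/def2-SVP raises the barrier, counted from the minimum at the reactant end of the path, by 6.6 kcal/mol, both in electronic energy in the gas phase. Set against B3LYP-D3(BJ)/def2-SVP, ωB97M-V/def2-TZVP//B3LYP-D3(BJ)/def2-SVP raises the barrier, counted from the minimum at the reactant end of the path, by 4.3 kcal/mol, both in electronic energy in the gas phase.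

With the shifts in your notes, write down the barriers themselves in the same order of levels: on the geometries optimised at B3LYP-D3(BJ)/def2-SVP, the saddle point's and those of the minima on both sides, the barrier in electronic energy above the minimum at the reactant end of the path in the gas phase comes to 42.1 kcal/mol at B3LYP-D3(BJ)/def2-SVP, 48.8 kcal/mol at M06-2X/def2-TZVP and 46.4 kcal/mol at ωB97M-V/def2-TZVP.

How much energy separates the two ends of the path? At the geometry's own level the step has a reaction energy of -61.1 kcal/mol in electronic energy between the minima at the two ends of the path at B3LYP-D3(BJ)/def2-SVP in the gas phase. The second level yields a reaction energy of -54.3 kcal/mol in electronic energy between the minima at the two ends of the path at M06-2X/def2-TZVP//B3LYP-D3(BJ)/def2-SVP in the gas phase. For the third, you find a reaction energy of -53.3 kcal/mol in electronic energy between the minima at the two ends of the path at ωB97M-V/def2-TZVP//B3LYP-D3(BJ)/def2-SVP in the gas phase.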